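A: Start with the drawn reactant, `N[C:1]1=[N:7]C[C:4](N)=[C:8]1N`. It is a five-membered ring. C1 carries an amino group and is doubly bonded to N7. N7 is joined through a methylene carbon to C4. C4 and C8 share a double bond, and each bears an amino group.

B: And the product?

A: `N[C:1]1=[C:8](N)[C:4]2(N)C[N:7]12`. C4-N7 forms across the ring. C8-C4 drops to a single bond, C1-C8 rises to a double bond, and C1-N7 drops to a single bond. Nothing leaves and nothing is added.

B: What rings result?

A: A four-membered ring of C1, C8, C4 and N7, fused to a three-membered ring of C4, the methylene carbon and N7. C4 ends up with four single bonds.

B: What would one expect from the drawings alone?

A: The forecaster reasoned that the amino groups would give the closure a fair electronic push. It thought that the small fused rings and the lost conjugation would make the product costly. The forecaster concluded that the transition state should look like the product. It reasoned that a lone new sigma bond with a shifting pi system would leave room for no intermediate. The forecaster judged that the ring would keep the reacting atoms near each other, and it weighed this against the cost when it guessed the barrier.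

B: Then walk the path. What are the conventions?

A: For the energies, unless something else is named, an energy here is an electronic energy at B3LYP-D3(BJ)/def2-SVP in the gas phase, and a barrier is counted from the minimum at the reactant end of the path. For the bonds, the bond orders are of Wiberg's kind, in the IAO basis.

B: Where does the new contact stand near the start of the stretch?

A: Looking at the gap between C4 and N7, at 23% of the stretch of the path in which the bonds change the electronic energy at B3LYP-D3(BJ)/def2-SVP in the gas phase is 62.9 kcal/mol above the minimum at the reactant end of the path, with C4-N7 at 2.04 Å (bond order 0.27).

B: Next I want the same gap at the top of the profile.

A: There, at 58% of that stretch the energy is 66.4 kcal/mol, with C4-N7 at 1.84 Å (bond order 0.53).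

B: Is that point the saddle?

A: Yes: the transition state lies at 58% of the stretch of the path in which the bonds change.

B: On its position, then?

A: The blind forecast that the transition state would be late holds: judged by how far the bond changes have come, the transition state is late.

B: And the shape of the path?

A: The forecast that the path would run in one stage holds: the path runs in one stage.

B: How high is the climb?

A: The calculation gives a 66.4 kcal/mol barrier in electronic energy above the minimum at the reactant end of the path at B3LYP-D3(BJ)/def2-SVP in the gas phase.

B: Does a second level speak to it?

A: On the same geometries the calculation gives a 65.3 kcal/mol barrier in electronic energy above the minimum at the reactant end of the path at ωB97M-V/def2-TZVP//B3LYP-D3(BJ)/def2-SVP in the gas phase.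

B: And the height in the forecast?

A: On the barrier, the blind forecast of 45.0 kcal/mol for the barrier in electronic energy above the minimum at the reactant end of the path at B3LYP-D3(BJ)/def2-SVP in the gas phase lies 21.4 kcal/mol under the calculated value.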